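In `CO[C:3](=[O:1])[N-:8][N+:4]#[C:5]c1ccc(F)cc1>>CO[c:3]1[o:1][c:5](-c2ccc(F)cc2)[n:4][n:8]1` the one bond to be made is C5-O1, which joins the carbonyl oxygen to the nitrile carbon, and no bond is broken outright: C3-O1 drops to a single bond, N8-C3 rises to a double bond, and the triple bond C5-N4 becomes a double bond. The reactant is an open-chain nitrile imine with formal charges on two neighbouring nitrogens, negative on N8 and positive on N4. The chain of reacting atoms runs C3, N8, N4, C5, with O1 attached to C3 at one end. C5 carries a fluorophenyl ring, its fluorine para to the point of attachment. C3 is the carbon of a methyl ester group, and it holds the methoxy oxygen in addition to O1. N8 and N4 carry no substituents beyond their neighbours in the chain. The product is an uncharged oxadiazole whose new five-membered ring consists of C3, N8, N4, C5 and O1, with the methoxy group now on a ring carbon and the fluorophenyl ring on the other.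

Of this reaction's class 31 reactions are computed by us and summarised on a card (the numbers of one class's reactions, counted together); each is, as drawn, a ring closure of an N-acyl nitrile imine to a 1,3,4-oxadiazole; without exception they start from a nitrile imine with a methoxycarbonyl group on the end nitrogen and a carbon group on the nitrile carbon. Measured from the minimum at the reactant end of the path, every barrier here is an electronic energy at ωB97M-V/def2-TZVP//B3LYP-D3(BJ)/def2-SVP in the gas phase. 7.0 kcal/mol is the card's median barrier, and 6.4 kcal/mol to 7.9 kcal/mol holds eight of ten of its barriers. For a member left out, the estimate by the others' median lies 0.6 kcal/mol from its calculated barrier on the mean; it comes within two kcal/mol for 90% of the members. The estimate for this reaction is 7.0 kcal/mol: the median of the members beside it. Computed, this reaction's barrier comes to 7.1 kcal/mol. Held against the range that eight in ten of the card's barriers fill, this barrier lies inside it. The estimate is 0.1 kcal/mol too low; this miss is smaller than the card's mean error, 0.6 kcal/mol. At the saddle point, for C5-O1 eight of ten of the card's reactions have 2.17 Å to 2.24 Å, the card estimates 2.23 Å, and the calculation gives 2.23 Å.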